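The bonds to be made and those to be broken can be read from the reaction as drawn: `Fc1c(F)c(F)c([C:7]([CH:2]=[C:9]=[O:5])=[O:4])c(F)c1F.C[C:10]#[C:6]C>>C[c:10]1[o:4][c:7](-c2c(F)c(F)c(F)c(F)c2F)[cH:2][c:9](=[O:5])[c:6]1C`. As drawn, from left to right, this step is a [4+2] cycloaddition of an alpha-oxoketene with an alkyne to a 4H-pyran-4-one. O4-C10 and C9-C6 are the two new bonds, and no bond is drawn as breaking outright, with each remaining change being one of bond order. On the left stand two separate molecules. The alpha-oxoketene `[O:5]=[C:9]=[CH:2][C:7](=[O:4])c1c(F)c(F)c(F)c(F)c1F` is an open chain running O4, C7, C2, C9, O5. In it, C7 is a carbonyl carbon that also carries a benzene ring with five fluorine atoms, C2 bears the one hydrogen of the chain, and C9 stands between C2 and O5 with a double bond to each. The alkyne `C[C:10]#[C:6]C` is a chain of four carbons, with C10 and C6 joined by the triple bond and a methyl group on each of them. On the right stands a single molecule, `C[c:10]1[o:4][c:7](-c2c(F)c(F)c(F)c(F)c2F)[cH:2][c:9](=[O:5])[c:6]1C`, which contains a new six-membered ring with one oxygen atom. That ring is closed by O4, C7, C2, C9, C6 and C10. O4 now has C7 and C10 as its neighbours, and C9 has C2 and C6 as its carbon neighbours and O5 as a carbonyl oxygen. O4-C7 drops to a single bond, C7-C2 rises to a double bond, and C2-C9 drops to a single bond. C10-C6, triple on the left, is a double bond on the right. Each reaction energy is taken between the separate, relaxed molecules of the two sides; the energies are electronic, in the gas phase; the geometries come from B3LYP-D3(BJ)/def2-SVP and stay the same at both levels. The reaction energy of this step is -54.3 kcal/mol at B3LYP/def2-SVP, -61.8 kcal/mol at B3LYP-D3(BJ)/def2-SVP; that is a shift of -7.5 kcal/mol. For this class (277 counted steps), shifts run from -7.2 kcal/mol to -4.8 kcal/mol in eight cases of ten, with a median of -6.0 kcal/mol; this step, one of those counted, lies under that span. With a further step of this class in hand, the reaction energy at B3LYP-D3(BJ)/def2-SVP is estimated as the one at B3LYP/def2-SVP less 6.0 kcal/mol, with a margin of 1.2 kcal/mol, as far as that span reaches from the median; what the margin covers is the shift's spread among the counted steps, not the error of either level. This step by the rule: -54.3 kcal/mol less 6.0 kcal/mol comes to -60.3 kcal/mol; at B3LYP-D3(BJ)/def2-SVP the calculation gives -61.8 kcal/mol, a gap of 1.5 kcal/mol, outside the margin.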